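`Fc1ccc([C@@H:7]2[CH2:9][CH:4]=[N:8]2)cc1>>Fc1ccc(/[CH:7]=[N:8]\[CH:4]=[CH2:9])cc1`

`C[C@H:7]1[CH2:9][CH:4]=[N:8]1>>C/[CH:7]=[N:8]\[CH:4]=[CH2:9]`

Each of the two reactions drawn here, read from left to right, is a four-electron ring opening of a 1-azetine.

The single change between the two structures is the group on C7: a 4-fluorophenyl ring in the 4-fluorophenyl member, a methyl group in the methyl member. Every other atom of the two drawings is alike. Each reactant is a four-membered ring that runs C7, C9, C4, N8 and back to C7. C4 and N8 share the ring's double bond, and C9 is a methylene carbon. C7 carries one hydrogen and the changed group, and it is a stereocentre. In the 4-fluorophenyl member, the fluorine stands on the ring carbon opposite the one bonded to C7.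

The bond changes are the same in both reactions. C9-C7 breaks and the ring opens; no bond forms between atoms that were apart. C9-C4 rises to a double bond, N8-C7 rises to a double bond, and C4-N8 drops to a single bond. The changed group sits directly on C7, an atom of the bond that breaks and also of N8-C7. Each product is an open chain of C9, C4, N8 and C7, with a double bond at either end and a single bond in the middle. C9 is a terminal methylene carbon, and C7 still carries its hydrogen and the changed group.

The two barriers have one kind of zero: the reactant at its lowest located minimum; the numbers compared are electronic energies in the gas phase; each structure is the one optimised at B3LYP-D3(BJ)/def2-SVP, whatever the level of its energy; a gap is called only where it is larger than 1.0 kcal/mol.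

At B3LYP/def2-SVP the barrier is 35.3 kcal/mol for the 4-fluorophenyl member and 38.0 kcal/mol for the methyl member: the 4-fluorophenyl member has the lower one, by 2.7 kcal/mol.

The 4-fluorophenyl member comes to a barrier of 34.7 kcal/mol at B3LYP-D3(BJ)/def2-SVP, the methyl member to one of 37.5 kcal/mol: the 4-fluorophenyl member has the lower one, by 2.8 kcal/mol.

Between B3LYP/def2-SVP and B3LYP-D3(BJ)/def2-SVP the two barriers move by -0.6 kcal/mol (the 4-fluorophenyl member) and -0.5 kcal/mol (the methyl member); with its sign, as the methyl member's barrier less the 4-fluorophenyl member's, the gap reads +2.7 kcal/mol and then +2.8 kcal/mol: a move of 0.1 kcal/mol.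

With 399 pairs of 336 reactions of this class counted, the sizes of the moves have these medians: 0.3 kcal/mol for a barrier, 0.2 kcal/mol for a gap; for eight of ten gaps the move is 0.8 kcal/mol or less; where the gap is called at B3LYP/def2-SVP, in 266 pairs, the order holds at B3LYP-D3(BJ)/def2-SVP in 254, turns in none and is too close to call in 12; this pair is one of those counted.

As for a further pair of this class, carry the gap over from B3LYP/def2-SVP to B3LYP-D3(BJ)/def2-SVP unchanged and allow 0.8 kcal/mol, which covers eight cases of ten; a barrier by itself moves by 0.3 kcal/mol in the median, more than a gap (0.2 kcal/mol) but less than twice as far; the 0.8 kcal/mol comes from the spread of the gaps' moves and holds nothing of the error of either level.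

Here the gap moves by 0.1 kcal/mol and so lies within the 0.8 kcal/mol that eight of ten keep; the order of the two holds, with the 4-fluorophenyl member the lower at B3LYP/def2-SVP as at B3LYP-D3(BJ)/def2-SVP.

How often such an estimate holds was counted on some computed cases of the class; for further cases it may hold less often.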